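Four bonds between labelled atoms change in `C[C@@:8]1(CC#N)[CH2:3][O:6][C:2]1=O>>C[C:8](CC#N)=[CH2:3].O=[C:2]=[O:6]`: C8-C2 and C3-O6 break, and C8-C3 and O6-C2, single bonds in the reactant, each rise to a double bond.

The step drawn here, read from left to right, is a loss of carbon dioxide from a beta-lactone ([2+2] cycloreversion to an alkene).

The reactant, `C[C@@:8]1(CC#N)[CH2:3][O:6][C:2]1=O`, holds one ring of four atoms: C8, C3, O6 and C2, in that sequence, closed by the bond from C2 back to C8. C2 is the carbonyl carbon, double-bonded to an oxygen outside the ring, and its ring neighbours are O6 and C8, so the ring contains an ester linkage. C3 is a methylene carbon with two hydrogens, lying between C8 and O6. C8 is a quaternary carbon: beyond its ring neighbours C3 and C2 it carries a methyl group and a cyanomethyl group, and it is the one stereocentre drawn. The cyano group stands at the end of that side chain, separated from C8 by a methylene carbon, and it is drawn unchanged on both sides of the arrow, as is the methyl group. No hydrogen moves in the drawing. Each of the two bonds that gain order already links its two atoms in the ring, so the drawing joins no atoms that were apart in the reactant.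

What is new on the right is a pair of molecules. In `[CH2:3]=[C:8](C)CC#N` the ring is gone, C8-C3 is a terminal double bond, C8 bears the methyl and cyanomethyl groups, C3 bears its two hydrogens, and the stereocentre at C8 is gone. In `O=[C:2]=[O:6]`, C2 holds O6 and the former carbonyl oxygen, each by a double bond.

Gas phase, electronic energies, barriers from the reactant at its lowest located minimum; the geometries come from B3LYP-D3(BJ)/def2-SVP.

This step's barrier is 40.9 kcal/mol at B3LYP/def2-SVP and 40.3 kcal/mol at B3LYP-D3(BJ)/def2-SVP: it moves by -0.6 kcal/mol.

Among the 167 steps of its class computed alike the median move is -0.8 kcal/mol; between -1.3 kcal/mol and -0.5 kcal/mol lie eight of ten: this step lies inside that span.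

In eight of ten or more of these steps the class's median, added to the barrier at B3LYP/def2-SVP, gave the barrier at B3LYP-D3(BJ)/def2-SVP to within 0.5 kcal/mol: on a next step of the class computed alike allow for that much.

For this step the sum is 40.1 kcal/mol and the barrier at B3LYP-D3(BJ)/def2-SVP 40.3 kcal/mol: 0.2 kcal/mol apart, within the allowance; with nothing added the two barriers lie 0.6 kcal/mol apart; this step is itself among the 167 steps counted.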